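The question is which bonds change between which atoms in this step, and what the calculation gives for its barrier. In `Fc1cccc([C:3]([CH:8]=[C:7]=[O:6])=[O:1])c1`, C3 is a carbonyl carbon that bears O1 and a fluorophenyl ring, with the fluorine meta to C3; next to it stands C8, which bears one hydrogen and is double-bonded to C7, the ketene carbon, and C7 carries O6. In the alkyne `C[C:2]#[CH:10]`, C2 bears a methyl group and C10 bears a hydrogen. The product is `C[c:2]1[o:1][c:3](-c2cccc(F)c2)[cH:8][c:7](=[O:6])[cH:10]1`. As drawn, from left to right, this step is a [4+2] cycloaddition of an alpha-oxoketene with an alkyne to a 4H-pyran-4-one. Two bonds form. O1-C2 joins the carbonyl oxygen to the alkyne carbon with the methyl group, and C7-C10 joins the ketene carbon to the alkyne carbon with the hydrogen. The ring of the product has six atoms: O1, C3, C8, C7, C10 and C2. Within it, O1-C3 drops to a single bond and C3-C8 rises to a double bond. C8-C7 drops to a single bond. C2-C10 is a triple bond in the alkyne and is drawn as a double bond in the product. C7, with O6 on it, is the carbonyl carbon of the new ring, between C8 and C10 and opposite O1, which is now the ring oxygen. No structure was relaxed in a solvent model: each such model acts on the gas-phase geometries as they are; barriers are heights above the separated molecules; the level is B3LYP-D3(BJ)/def2-SVP throughout, and the kind of energy is electronic. For this step a barrier of 11.9 kcal/mol in the gas phase stands beside one of 14.2 kcal/mol in a conductor-like polarizable continuum model of acetonitrile: a change of +2.3 kcal/mol. Among the steps counted for the class, 277 in all, the median of the shifts is +2.6 kcal/mol, and +1.4 kcal/mol to +3.3 kcal/mol is the span of eight in ten; this step, itself counted, lies within that span. Where a further step of this class comes in, its barrier in the gas phase plus 2.6 kcal/mol stands for the one in the conductor-like model of acetonitrile, in most cases within 1.2 kcal/mol, the farthest that the span runs from its median; the margin speaks of the shift alone and leaves open whether the continuum model is right. This step's barrier by the rule is 11.9 kcal/mol plus 2.6 kcal/mol, which is 14.5 kcal/mol; computed in the conductor-like model of acetonitrile, the barrier is 14.2 kcal/mol; the gap, 0.3 kcal/mol, lies inside the margin; without the 2.6 kcal/mol of the rule the gap is 2.3 kcal/mol.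

How often such an estimate holds was counted on some computed cases of the class; for further cases it may hold less often.

B3LYP-D3(BJ)/def2-SVP puts this step's gas-phase barrier too low: on the same geometries ωB97M-V/def2-TZVP gives 19.4 kcal/mol.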